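In the bromofuran `Br[c:3]1[cH:5][cH:6]o[cH:9]1` the bromine atom sits on C3, directly beside the reacting ring carbon C9; the other reacting ring carbon, C6, has C5 as its neighbour, and C5, C6 and C9 each carry one hydrogen. In cyclohexanethione `C1CC[C:7](=[S:2])CC1` the reacting atoms are the ring carbon C7 and the sulfur S2, joined by a double bond. The product side holds one molecule, the bridged bicycle `Br[C:3]1=[CH:5][C@H:6]2O[C@@H:9]1[S:2][C:7]21CCCCC1`. The step drawn here, read from left to right, is a hetero-Diels-Alder reaction of a diene with a thiocarbonyl compound. Two bonds form: C6-C7 joins a furan carbon to the thiocarbonyl carbon, and C9-S2 joins the furan carbon beside the bromine-bearing C3 to sulfur. None of the bonds drawn on the reactant side breaks outright. C7-S2 drops to a single bond. In the alternating drawing of the furan ring, C6-C5 and C3-C9 are double bonds; each drops to a single bond, and C5-C3 rises to a double bond. The product has a new six-membered ring that contains the sulfur atom and is spanned by the former furan oxygen as a one-atom bridge. C6 and C9 are saturated stereocentres in the product, each drawn with a defined configuration, and C7 is a spiro centre shared with the cyclohexane ring.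

Geometries, harmonic frequencies and energies are all computed at B3LYP-D3(BJ)/def2-SVP in the gas phase; throughout this class two molecules become one; a reaction energy here is the product side's energy less the reactant side's, taken between the separate, relaxed molecules of the two sides. This step's reaction energy is -12.2 kcal/mol in electronic energy and -9.4 kcal/mol with zero-point energy: a correction of +2.8 kcal/mol. Zero-point energy is what vibrations hold even at absolute zero, and the correction is its change from the reactant side to the product side; where two molecules join, part of their translation and rotation turns into new vibrations, which add to the product side's zero-point energy. Class aside, over 30,156 computed steps in which two molecules become one, none larger than 28 non-hydrogen atoms, the corrections have +4.5 kcal/mol as their median, and four in five of them lie from +3.4 kcal/mol to +5.6 kcal/mol; a step of an unknown class can go by the rule by the count of molecules: add 4.5 kcal/mol to its electronic reaction energy, with a margin of 1.1 kcal/mol. That margin comes from the classes counted, most of them cycloadditions, and holds less often outside them. In this one class 160 steps are counted: median correction +3.9 kcal/mol, four fifths of them between +3.1 kcal/mol and +4.7 kcal/mol; this step's own correction lies under that range. With the class known, add 3.9 kcal/mol to a further step's electronic reaction energy to get the one with zero-point energy, with a margin of 0.8 kcal/mol (how far that range reaches from its median: at least four in five of the counted steps stay within that margin); the margins told here describe the correction's spread, not the reaction energy's accuracy. On this step, by the count of molecules alone, -12.2 kcal/mol plus 4.5 kcal/mol gives -7.7 kcal/mol, which lies 1.7 kcal/mol from the computed -9.4 kcal/mol: outside the count's margin of 1.1 kcal/mol. By the class's median, -12.2 kcal/mol plus 3.9 kcal/mol, the estimate for this step is -8.3 kcal/mol: a gap of 1.1 kcal/mol to the computed -9.4 kcal/mol, outside the class's margin of 0.8 kcal/mol; of the two the class's rule lands nearer.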